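`Fc1cccc([N:9]=[N+:2]=[N-:5])c1.O=C1OC[CH:7]=[CH:1]1`

Five atoms make up the ring in which the bonds change: N9, N2 and N5 of the azide, C1 and C7 of the alkene. The reaction as drawn is `Fc1cccc([N:9]=[N+:2]=[N-:5])c1.O=C1OC[CH:7]=[CH:1]1>>O=C1OC[C@H:7]2[N:9](c3cccc(F)c3)[N:2]=[N:5][C@@H:1]12`. The step drawn here, read from left to right, is a 1,3-dipolar cycloaddition of an azide to an alkene.

Take the two partners one at a time. In `Fc1cccc([N:9]=[N+:2]=[N-:5])c1` the chain of three nitrogens runs from N9, which carries the fluorophenyl ring, through the central N2, which bears the positive formal charge, to the terminal N5, which bears the negative one. In `O=C1OC[CH:7]=[CH:1]1` the carbon-carbon double bond joins C1, which stands next to the carbonyl carbon, and C7, which stands next to the methylene group on the ring oxygen.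

Two bonds form: N9-C7 and N5-C1. C7-C1 drops to a single bond, and N9-N2 drops to a single bond too. In the drawn product the three nitrogens and the two carbons make up a new ring, which shares C7-C1 with the ring that holds the ester group. N9 still carries the fluorophenyl ring there, and N2 and N5 are joined by a double bond.

The structures alone leave open the place and the height of the transition state, and the order in which the bonds change. For what comes, unless something else is named, barriers are counted from the complex of the two partners and given in electronic energy, in the gas phase, at B3LYP-D3(BJ)/def2-SVP, and the bond orders are of Wiberg's kind, in the IAO basis and the charges are IAO charges.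

Where on the path does the transition state lie? 47% of the stretch of the path in which the bonds change lies before the transition state.

How high does it stand? The calculation gives a barrier of 22.2 kcal/mol at B3LYP-D3(BJ)/def2-SVP in the gas phase, in electronic energy, above the complex of the two partners. Beside it stands a barrier of 25.8 kcal/mol at ωB97M-V/def2-TZVP//B3LYP-D3(BJ)/def2-SVP in the gas phase, in electronic energy, above the complex of the two partners.

How far have N9-C7 and N5-C1 come at that saddle point? At the transition state the two forming bonds stand, on average, at 38% of their change in bond order; under 40% counts as early and over 60% as late, so it is early; the per cent of the stretch measures something else, the place on the way.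

Now the path itself, at the atoms N9 and C7 and at the atoms N5 and C1. 51% into the stretch of the path in which the bonds change, the electronic energy at B3LYP-D3(BJ)/def2-SVP in the gas phase stands at 22.0 kcal/mol above the complex of the two partners; N9-C7 is 2.03 Å long (bond order 0.42), N5-C1 is 2.08 Å long (0.42).

Which of these two bonds has come further at the transition state? N9-C7 and N5-C1 are about equally far along at the transition state.

Do N9-C7 and N5-C1 change together, or one after the other? Along the path N9-C7 and N5-C1 change together. The path has a single stage.

At what place on the stretch does each bond reach the midpoint of its change? N9-C7 is half changed at 56% of the stretch of the path in which the bonds change, and N5-C1 is half changed at 56% of that stretch.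

The same two pairs, N9 with C7 and N5 with C1, are the atoms to look at next. 98% into the stretch of the path in which the bonds change, the electronic energy at B3LYP-D3(BJ)/def2-SVP in the gas phase stands at 6.3 kcal/mol below the complex of the two partners; N9-C7 is 1.55 Å long (bond order 0.90), N5-C1 is 1.58 Å long (0.92).

The point at 98% of that stretch is not the path's end: its energy stands 7.7 kcal/mol above the minimum at the product end of the path. The step as a whole comes out with a reaction energy of -14.0 kcal/mol at B3LYP-D3(BJ)/def2-SVP in the gas phase, in electronic energy, between the minima at the two ends of the path.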